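We start with what the forecaster could see: the structures, the bonds that change, the level and the medium. It could see no number from the calculation, so every item it offered had to come from the drawing alone. We write the same step on the board and look at it the same way.

The step reads `C[N-:1][N+:5]#[C:3]C(F)(F)F.CC[CH:2]=[C:6](C)C>>CC[C@H:2]1[N:1](C)[N:5]=[C:3](C(F)(F)F)[C:6]1(C)C`.

The step drawn here, read from left to right, is a 1,3-dipolar cycloaddition of a nitrile imine to an alkene.

Partner A is `C[N-:1][N+:5]#[C:3]C(F)(F)F`, which bears N1, C3 and N5, and partner B is `CC[CH:2]=[C:6](C)C`, which bears C2 and C6.

Let us read the drawing atom by atom. In partner A, the trifluoromethyl group stands on C3 and a methyl group stands on N1. In partner B, C6 bears two methyl groups, while C2 bears an ethyl group and a hydrogen. Two bonds form, C3-C6 and N1-C2. The product holds a five-membered ring.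

Now we follow the forecaster's line of thought. The forecaster reasoned that the trifluoromethyl group would pull electron density from partner A, and that partner B would donate from its pi bond. It reasoned that C2 should be the nucleophilic end of the alkene because positive character would then fall on C6. It also reasoned that the groups on C3 and C6 would keep those two carbons apart. The forecaster concluded that N1-C2 should be the shorter contact at the saddle point, and that C3-C6 should be the longer one.

The forecaster then turned to the height of the climb. It reasoned that a lowered accepting orbital on partner A should help, and that a new bond at the quaternary carbon C6 should cost energy. The forecaster concluded that the balance of these two effects would set the barrier. It also argued that a strongly exothermic step with both forming bonds still long should have an early transition state.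

We leave those lines on the left of the board and turn to the calculation.

The path has a single stage, with a single imaginary frequency of 301i cm-1 at the saddle point.

We begin with the carbon-carbon contact, where the optimised structure has C3-C6 at 2.34 Å at the transition state.

The forecast of 2.40 Å for C3-C6 came out 0.06 Å too long, which counts as a hit.

At the other end of the forming ring we find N1-C2 at 2.50 Å.

The forecast of 2.20 Å for N1-C2 came out 0.30 Å too short. The forecast that N1-C2 would be the shorter contact at the saddle point does not hold: C3-C6 is the shorter one.

For scale, we write beside these the finished ring, with C3-C6 at 1.53 Å at the product end of the path and N1-C2 at 1.48 Å.

Which pair of frontier orbitals stands closest? Partner B offers the HOMO of partner B at -6.3 eV at B3LYP-D3(BJ)/def2-SVP, and partner A offers the LUMO of partner A at -1.4 eV at B3LYP-D3(BJ)/def2-SVP. Setting the two possible pairings side by side, the gap from the HOMO of partner B to the LUMO of partner A at B3LYP-D3(BJ)/def2-SVP, 4.9 eV, is smaller than the gap from the HOMO of partner A to the LUMO of partner B at B3LYP-D3(BJ)/def2-SVP, 7.6 eV.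

Now we come to the energies, and we fix the convention first: energies are given in electronic energy with zero-point energy at ωB97M-V/def2-TZVP//B3LYP-D3(BJ)/def2-SVP in the gas phase and a barrier is counted from the separated molecules, unless something else is named.

Between the two ends of the path the calculation places a -69.5 kcal/mol reaction energy in electronic energy with zero-point energy between the separate, relaxed molecules of the two sides at ωB97M-V/def2-TZVP//B3LYP-D3(BJ)/def2-SVP in the gas phase.

We can also take the saddle point apart into the cost of reshaping each partner and the attraction between them: the 11.5 kcal/mol of electronic energy to distort partner A, the 6.2 kcal/mol of electronic energy to distort partner B and the electronic interaction energy of -15.3 kcal/mol between them add up to the barrier of 2.4 kcal/mol in electronic energy above the separated molecules at B3LYP-D3(BJ)/def2-SVP in the gas phase.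

For the climb itself, the computed value is a barrier that comes to 8.9 kcal/mol in electronic energy with zero-point energy above the separated molecules at ωB97M-V/def2-TZVP//B3LYP-D3(BJ)/def2-SVP in the gas phase.

The blind forecast of 11.0 kcal/mol for the barrier in electronic energy with zero-point energy above the separated molecules at ωB97M-V/def2-TZVP//B3LYP-D3(BJ)/def2-SVP in the gas phase came out 2.1 kcal/mol too high.

One more convention goes on the board: bond orders are Wiberg bond orders in the IAO basis and charges are IAO charges, at B3LYP-D3(BJ)/def2-SVP.

How far have the two new bonds come at the saddle point? The calculation shows a bond order of 0.23 for C3-C6 at the transition state and a bond order of 0.18 for N1-C2. The bonds already drawn in the partners stand with a bond order of 1.99 for C3-N5, a bond order of 1.62 for C6-C2 and a bond order of 1.52 for N1-N5.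

Measured against the whole path, C3-C6 stands at 24% of its change in bond order, and N1-C2 stands at 19% of its change in bond order.

On average the two forming bonds stand at 22% of their change in bond order.

The blind forecast that the transition state would be early holds: the saddle point is early.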